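`O[C:1](O)=[O:8].C[CH:6]=[CH2:3]`

Bonds to make: C6-C1 and C3-O8. C6 is the middle carbon of propene, `[CH2:3]=[CH:6]C`, the one bearing the methyl group, and C3 is its methylene end. C1 is the central carbon of carbonic acid, `[O:8]=[C:1](O)O`, and O8 is its doubly bonded oxygen. Nothing on the list breaks outright. C6-C3 drops to a single bond, and C1-O8 drops to a single bond. The two hydroxyl groups stay on C1 and take no part in the bond changes. The product, `C[CH:6]1[CH2:3][O:8][C:1]1(O)O`, is drawn with a four-membered ring of C6, C1, O8 and C3, with the methyl group on C6.

At the saddle point the reacting atoms form a ring of four atoms. That saddle point and the minima on both sides were optimised at B3LYP-D3(BJ)/def2-SVP, in the gas phase. Every other level in these notes is a single point on those geometries.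

Two things to pin down for later. How high is this saddle point above propene and carbonic acid apart? And how far does that number differ from level to level?

Barriers are counted from the separated molecules; unless something else is named they are given in electronic energy, in the gas phase, at B3LYP-D3(BJ)/def2-SVP. The calculation gives a 62.2 kcal/mol barrier in electronic energy above the separated molecules at B3LYP-D3(BJ)/def2-SVP in the gas phase.

Next, the same basis set with the dispersion term removed. What is that term worth here? On those geometries the result is a 67.0 kcal/mol barrier in electronic energy above the separated molecules at B3LYP/def2-SVP//B3LYP-D3(BJ)/def2-SVP in the gas phase. At B3LYP-D3(BJ)/def2-SVP, in electronic energy, the D3(BJ) dispersion term lowers the barrier, counted from the separated molecules, by 4.8 kcal/mol.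

Now a different functional and a different basis set at once. What comes out for the same saddle point? On those geometries the answer is a 65.1 kcal/mol barrier in electronic energy above the separated molecules at M06-2X/def2-TZVP//B3LYP-D3(BJ)/def2-SVP in the gas phase. Going from B3LYP-D3(BJ)/def2-SVP to M06-2X/def2-TZVP//B3LYP-D3(BJ)/def2-SVP, in electronic energy in the gas phase, raises the barrier, counted from the separated molecules, by 2.8 kcal/mol.

The remaining level keeps that basis set and changes the functional. On the same geometries the result is a 63.8 kcal/mol barrier in electronic energy above the separated molecules at ωB97M-V/def2-TZVP//B3LYP-D3(BJ)/def2-SVP in the gas phase. Going from B3LYP-D3(BJ)/def2-SVP to ωB97M-V/def2-TZVP//B3LYP-D3(BJ)/def2-SVP, in electronic energy in the gas phase, raises the barrier, counted from the separated molecules, by 1.6 kcal/mol.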